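Before any energy, the drawing has to be read: `C[Si:7](C)(C)[N:3]1C[C@H](C(F)F)[C:9]1=[O:1]>>C[Si:7](C)(C)[O:1][C:9]1=[N:3]C[C@@H]1C(F)F`. On the left, a trimethylsilyl group sits on N3, and N3 is bonded to C9, which carries O1 as its carbonyl oxygen. N3 and C9 belong to a four-membered ring, and the ring carbon next to C9 bears a difluoromethyl group. On the right, the silicon sits on O1, the ring still has four members, and the difluoromethyl group stands on the same carbon.

The step drawn here, read from left to right, is a 1,3-shift of a silyl group from nitrogen to oxygen. What has to change in the bonds for that to happen? Si7-O1 forms and Si7-N3 breaks. N3-C9 rises to a double bond, and C9-O1 drops to a single bond.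

What has to be known before a barrier for this step means anything? To begin with, where the geometry was found. The saddle point and the minima on both sides were optimised at B3LYP-D3(BJ)/def2-SVP, in gas phase. Each other level here is a single point on those geometries. One convention covers what comes next: unless something else is named, an energy here is an electronic energy at B3LYP-D3(BJ)/def2-SVP in the gas phase, and a barrier is counted from the reactant at its lowest located minimum.

How much does the barrier shift when the level alone is changed and the structures stay as they are? In which direction does each shift go? Going from B3LYP-D3(BJ)/def2-SVP to B3LYP/6-31G(d)//B3LYP-D3(BJ)/def2-SVP, in electronic energy in the gas phase, lowers the barrier, counted from the reactant at its lowest located minimum, by 2.0 kcal/mol. Next, going from B3LYP-D3(BJ)/def2-SVP to PBE0-D3(BJ)/def2-TZVP//B3LYP-D3(BJ)/def2-SVP, in electronic energy in the gas phase, lowers the barrier, counted from the reactant at its lowest located minimum, by 1.8 kcal/mol.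

Those are differences, and a sceptic wants the values behind them. What are the barriers themselves, level by level? The barrier in electronic energy above the reactant at its lowest located minimum in the gas phase, always with the saddle point and the minima on both sides as optimised at B3LYP-D3(BJ)/def2-SVP, comes to 39.6 kcal/mol at B3LYP-D3(BJ)/def2-SVP, 37.5 kcal/mol at B3LYP/6-31G(d) and 37.8 kcal/mol at PBE0-D3(BJ)/def2-TZVP.

One question remains open: how far apart do the two ends of the step lie at each of these levels? The calculation gives a 12.7 kcal/mol reaction energy in electronic energy between the separate, relaxed molecules of the two sides at B3LYP-D3(BJ)/def2-SVP in the gas phase. Next comes a 9.3 kcal/mol reaction energy in electronic energy between the separate, relaxed molecules of the two sides at B3LYP/6-31G(d)//B3LYP-D3(BJ)/def2-SVP in the gas phase. The last of the three is a 10.9 kcal/mol reaction energy in electronic energy between the separate, relaxed molecules of the two sides at PBE0-D3(BJ)/def2-TZVP//B3LYP-D3(BJ)/def2-SVP in the gas phase.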